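In `CN(C)[CH2:4][CH2:1][Se@@:8](C)=[O:3]>>CN(C)[CH:4]=[CH2:1].C[Se:8][OH:3]`, a dimethylamino group sits on C4, which also carries H4, and the neighbouring C1 bears Se8, which holds O3 and a methyl group. As drawn, from left to right, this step is a selenoxide syn elimination. The reactant is a two-carbon chain with the amine nitrogen at one end and the selenoxide selenium at the other, and Se8 is drawn with a defined configuration. H4 passes from C4 to O3, so H4-O3 forms and H4-C4 breaks. C1-Se8 breaks as well, and selenium leaves the carbon chain. C4-C1 rises to a double bond. The selenium-oxygen link, drawn double in the reactant, is drawn single in the product. One product is the enamine `[CH2:1]=[CH:4]N(C)C`, with C1 a methylene end. The other is the selenenic acid `C[Se]O`. The structures are the gas-phase ones throughout, and a solvent model is laid on them in single-point calculations; the zero of every barrier is the reactant at its lowest located minimum; all barriers rest on electronic energies from B3LYP-D3(BJ)/def2-SVP. This step's barrier is 24.3 kcal/mol in a conductor-like polarizable continuum model of acetonitrile and 23.8 kcal/mol in the SMD (solvation model based on density) continuum model of acetonitrile; the shift with the change of model is -0.5 kcal/mol. With 148 steps of this class counted, the shift of the barrier has -0.4 kcal/mol as its median and -0.7 kcal/mol to -0.1 kcal/mol as the span of eight in ten; this step belongs to those counted and lies within that span. As for a further step of this class, take 0.4 kcal/mol off the value in the conductor-like model of acetonitrile, and the result estimates that step's barrier in the SMD model of acetonitrile; the margin on that is 0.3 kcal/mol, the farthest that the span runs from its median; the margin tells how well the one model's barrier can stand in for the other's, nothing on either model's accuracy; the margin of this class is larger than half of its median shift (0.3 kcal/mol against 0.4 kcal/mol): in eight of ten counted steps the barrier shifts the same way, by -0.7 kcal/mol at one end and -0.1 kcal/mol at the other, so the class gives the direction and not the size. On the present step 24.3 kcal/mol less 0.4 kcal/mol comes out at 23.9 kcal/mol; in the SMD model of acetonitrile the calculation finds 23.8 kcal/mol, and that leaves 0.1 kcal/mol, inside the margin; with nothing taken off the gap would be 0.5 kcal/mol. On the same geometries the more reliable ωB97M-V/def2-TZVP puts this step's gas-phase barrier 8.2 kcal/mol higher than B3LYP-D3(BJ)/def2-SVP does.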